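`C[SiH:8](C)[CH2:4][CH:1]=[O:3]>>C[SiH:8](C)[O:3][CH:1]=[CH2:4]`

`C[SiH:8](C)[CH2:4][C:1](C1CCC1)=[O:3]>>C[SiH:8](C)[O:3][C:1](C1CCC1)=[CH2:4]`

One class holds both reactions shown: taken from left to right as drawn, either one is a 1,3-shift of a silyl group from carbon to oxygen.

One group separates the two drawings: the hydrogen member has a hydrogen on C1, and the cyclobutyl member has a cyclobutyl ring there, joined to C1 through one ring carbon. The left-hand side of the hydrogen member is an aldehyde, and that of the cyclobutyl member is a ketone. In each, the dimethylsilyl group is bonded through Si8 to the methylene carbon C4, C4 is bonded to C1, and C1 carries O3 as a carbonyl oxygen. The right-hand side of each reaction is a silyl enol ether: Si8 is bonded to O3, and C1 carries a terminal methylene group, C4, through a double bond. The bond changes are common to both reactions. The right-hand side has the Si8-O3 bond, which the left-hand side lacks, and the Si8-C4 bond is gone. C1-O3 drops to a single bond, and C4-C1 rises to a double bond. On both sides of each reaction, the varied group stands directly on C1, an atom whose bonds change. One atom lies between C1 and Si8: C4 on the left-hand side, O3 on the right-hand side.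

Only the kind of energy changes; level and medium stay B3LYP-D3(BJ)/def2-SVP and the gas phase; two reaction energies within 1.0 kcal/mol of each other are too close to call; otherwise the more negative one is named as the lower; structures are not part of the comparison: reactants and products are those of B3LYP-D3(BJ)/def2-SVP, and so are the harmonic frequencies; both reaction energies are defined alike: the difference between the reactant and the product, each at its lowest located minimum, with the left-hand side subtracted; in the free energies the temperature is 298.15 K and each molecule is an ideal gas at 1 atm.

In electronic energy the reaction energy of the hydrogen member is -9.5 kcal/mol and that of the cyclobutyl member -7.6 kcal/mol; the two differ by 1.9 kcal/mol, with the hydrogen member the lower.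

Taken in free energy, the reaction energy is -8.8 kcal/mol in the hydrogen member's case and -6.7 kcal/mol in the cyclobutyl member's; the difference comes to 2.1 kcal/mol, and the lower value belongs to the hydrogen member.

On paper, the cyclobutyl member's reaction forwards and the hydrogen member's backwards add up to an exchange, whose energy is the cyclobutyl member's reaction energy less the hydrogen member's.

On going from electronic energy to free energy the reaction energy of the hydrogen member shifts by +0.7 kcal/mol, the one of the cyclobutyl member by +0.9 kcal/mol; the difference was +1.9 kcal/mol and becomes +2.1 kcal/mol: a change of 0.2 kcal/mol.

For 196 pairs from 185 reactions of the class, 0.6 kcal/mol is the median size of a difference's change, 0.5 kcal/mol that of a reaction energy's shift; in eight pairs out of ten the change is 1.2 kcal/mol or less; 145 pairs can be ranked in electronic energy, and in free energy the ranking is unchanged in 136, reversed in none and lost, as too close, in 9; this pair is part of that count.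

In the case of one more pair from this class, the difference in electronic energy serves as the estimate in free energy, to within 1.2 kcal/mol eight times out of ten; in 136 of the 145 ranked pairs the lower member stays the same; here the difference is no steadier than a single reaction energy, whose median shift is 0.5 kcal/mol against 0.6 kcal/mol; the 1.2 kcal/mol reflects how the differences scatter, not how accurate the harmonic treatment is.

This pair: a change of 0.2 kcal/mol in the difference, within the 1.2 kcal/mol that covers eight pairs in ten; in electronic energy as in free energy, the lower reaction energy belongs to the hydrogen member.

How often such an estimate holds was counted on some computed cases of the class; for further cases it may hold less often.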